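`F/[CH:8]=[C:3](c1ccccc1)/[CH:4]=[CH:10]\[CH:7]=[CH:1]/[CH3:5]`

Notes to self, reading the structures first. C8 carries the fluorine and sits next to C3, which carries the phenyl group. At the other end of the chain, C5 is a methyl carbon attached to C1. Between C1 and C3 run C7, C10 and C4.

The step as drawn: `F/[CH:8]=[C:3](c1ccccc1)/[CH:4]=[CH:10]\[CH:7]=[CH:1]/[CH3:5]>>F[CH2:8]/[C:3](c1ccccc1)=[CH:4]\[CH:10]=[CH:7]/[CH:1]=[CH2:5]`

H5-C8 forms and H5-C5 breaks. Along the chain, C5-C1, C7-C10 and C4-C3 each rise to a double bond, while C1-C7, C10-C4 and C3-C8 each drop to a single bond. The step drawn here, read from left to right, is a [1,7]-sigmatropic hydrogen shift.

The forecaster reasoned that losing the conjugation of the fluorine with the alkene would leave the step close to balanced in energy. A balanced step should put the transition state midway between the two ends. The forecaster expected the hydrogen to be partly bonded to both C5 and C8 there. The forecaster reasoned that the bond to C8 would form at the pace at which the bond to C5 would weaken. Twisting the triene into a helix should add to the barrier. The forecaster expected one smooth stage through a single transition state.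

Now the path itself, followed from the reactant end. Barriers are counted from the minimum at the reactant end of the path; unless something else is named they are given in electronic energy, in the gas phase, at B3LYP-D3(BJ)/def2-SVP. Charges are IAO charges and bond orders are Wiberg bond orders in the IAO basis.

Watch H5 with its two partners, C5 and C8. 4% into the stretch of the path in which the bonds change, the electronic energy at B3LYP-D3(BJ)/def2-SVP in the gas phase stands at 7.3 kcal/mol above the minimum at the reactant end of the path; H5-C8 is 1.93 Å long (bond order 0.05), H5-C5 is 1.11 Å long (0.88).

Where does the transition state lie? The transition state lies at 41% of the stretch of the path in which the bonds change. The blind forecast that the transition state would be central holds: judged by how far the bond changes have come, the transition state is central.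

How high does the path reach there? The calculation gives a 20.5 kcal/mol barrier in electronic energy above the minimum at the reactant end of the path at B3LYP-D3(BJ)/def2-SVP in the gas phase. Beside it stands a 28.0 kcal/mol barrier in electronic energy above the minimum at the reactant end of the path at ωB97M-V/def2-TZVP//B3LYP-D3(BJ)/def2-SVP in the gas phase. On the height, the blind forecast of 25.0 kcal/mol for the barrier in electronic energy above the minimum at the reactant end of the path at B3LYP-D3(BJ)/def2-SVP in the gas phase was 4.5 kcal/mol too high.

Do H5-C5 and H5-C8 change together or one after the other? At the transition state, H5-C5 and H5-C8 are about equally far along. H5-C5 reaches half of its change at 40% of the stretch of the path in which the bonds change, and H5-C8 reaches half of its change at 41% of that stretch. For the sequence, the blind forecast that the two bonds would change together along the path is left without a verdict here.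

Regarding the shape of the profile, the forecast that the path would run in one stage holds: the path has a single stage.

Back to H5, now past the transition state, with C5 and C8 still the atoms to watch. 98% into the stretch of the path in which the bonds change, the electronic energy at B3LYP-D3(BJ)/def2-SVP in the gas phase stands at 8.5 kcal/mol above the minimum at the reactant end of the path; H5-C8 is 1.11 Å long (bond order 0.87), H5-C5 is 1.94 Å long (0.06). The point at 98% of that stretch is not the path's end: its energy stands 3.8 kcal/mol above the minimum at the product end of the path. The step as a whole has a reaction energy in electronic energy between the minima at the two ends of the path at B3LYP-D3(BJ)/def2-SVP in the gas phase that comes to 4.7 kcal/mol.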